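How high is the barrier for this ring? I turn to the drawing. `c1(ccc(Cl)cc1)NC(=O)C(=O)N[C@@H:3](c1nc(c(CCO)s1)C)[C@H:4]1[CH2:7][CH2:1][CH2:5][CH2:2][N:6]1[CH3:8]` I see a thiazole with a methyl group and a hydroxyethyl chain. C3 joins that thiazole to the saturated ring. C3 also carries a nitrogen, and from there an oxalamide chain runs out to a chlorophenyl group. The moving part is C4-C7-C1-C5-C2-N6. N6 bonds back to C4 and carries the methyl group C8. The motion is a piperidine ring moving out of its chair. I need a method for the numbers. Behind both geometries and energies stands OrbMol v2, which is a neural network potential. Now I place the substituents. In the chair, C3 on C4 is axial and C8 on N6 is axial. Whether this chair is the lower of the two was not computed.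

The forecaster judged this an unfavourable chair, with C3 pressing on the ring hydrogens of C1 and C2, and C8 on those of C7 and C5. It reasoned that part of this strain would be released as the ring twisted, because both groups could swing towards pseudo-equatorial positions, and that barrier and end energy should both fall below the values of an unstrained ring. Two things, it thought, limited that relief. The nitrogen did not invert, which held C8 on its face, and the twist had to cope with eclipsing around C4-N6, where the forecaster mistakenly saw a gauche contact between C3 and C8 that might worsen; in this chair the two axial groups are roughly anti. The start also seemed to enjoy a gas-phase hydrogen bond from the amide hydrogen on the nitrogen attached to C3 to the lone pair of N6, and the twist might stretch it, though the flexible side chain could partly follow. Weighing these, the forecaster settled on a barrier somewhat under the parent value and a twist-boat only a little above the start.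

Now the calculation. I follow the ring. A chair stands at the start and a twist-boat at the end. The ring's puckering amplitude moves from 0.53 Å through 0.49 Å in the transition state to 0.70 Å. In the chair the sum of the three bond angles at N6 is about 340°, at the saddle point 339°, in the twist-boat about 345°. Then I turn to the energies. Values are gas-phase electronic energy, measured from the first minimum. The chair faces a climb of 10.4 kcal/mol to the saddle point. The path was traced from one initial conformer. The guess for the barrier, 8.5 kcal/mol, turned out 1.9 kcal/mol too low. Now the other verdict. The end lies 5.7 kcal/mol above the start. On the end minus the start the forecaster said 3.0 kcal/mol, which is 2.7 kcal/mol too low. The potential approximates ωB97M-V/def2-TZVPD. I also note a barrier of 4.7 kcal/mol for the way back. Other ways out of this chair, and the other chair, were not computed.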